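How high is the barrier when an iron hydride meets a ketone whose chain carries a hydroxyl group? The iron pincer dihydride and the hydroxy ketone enter the step as follows: `O[C@@H](CCc1ccccc1)C[C:2](Cc1ccccc1)=[O:8].[FeH2:5]<-1<-2(<-[C-]#[O+])<-[P:6](C(C)C)(C(C)C)CC[NH:4]2CC[P]1(C(C)C)C(C)C>>[FeH+:5]<-1<-2(<-[C-]#[O+])<-[P:6](CC[NH:4]1CC[P]2(C(C)C)C(C)C)(C(C)C)C(C)C.O[C@@H](CCc1ccccc1)C[C@H:2](Cc1ccccc1)[O-:8]`. The drawing shows a hydride transfer from iron to a carbonyl carbon, which gives an ion pair. The two molecules lie together as a single complex at the start. Both geometries and energies were obtained with a neural network potential named OrbMol v2. At the start Fe5 holds carbon monoxide and an amine pincer with two diisopropylphosphino arms. Hydrides H5a and H5b both sit on Fe5, the central nitrogen N4 of the pincer carries H4, and the phosphorus atom P6 heads an arm. The ketone carbon C2 holds O8 and a benzyl group, and its remaining neighbour is a methylene leading to a secondary alcohol with a phenylethyl group. By the drawing, C2-H5a forms, and Fe5-H5a breaks. In the drawn end, C2 is a stereocentre holding the former H5a, O8 carries the negative charge, and Fe5 carries the positive one.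

The forecaster saw the drawing, the kind of step, the method and a note on the starting form, but no number. The forecaster reasoned that the strong field of the carbonyl and phosphine arms placed H5a opposite H5b, that this partner pushed hard on H5a, and that the Fe5-H5a bond was therefore weak, which it judged helpful to the barrier. It considered C2 only moderately electrophilic, as alkyl-type groups flank it and one of them is benzylic. It reasoned, however, that H4 could hold O8 in an outer-sphere approach, and that the neighbouring hydroxyl could donate a hydrogen bond to O8, a help it expected to grow as negative charge built there. The forecaster judged charge separation in the gas phase costly and noted the open site on the iron of the product cation, yet it expected the alkoxide to stay tightly held as a contact pair, clasped by hydrogen bonds and by electrostatic attraction. It also weighed a carbon to hydrogen bond gained against a weak metal hydride bond, and it concluded that the step was mildly uphill, with a modest barrier once the cost of pre-organising the complex was counted. Because of that mild endothermicity, it expected a somewhat late saddle point, with the iron to hydrogen distance stretched and the forming bond still long.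

The calculation gave the following geometry around the moving hydrogen. C2-H5a reads 1.61 Å at the saddle point. At the saddle point Fe5-H5a is 1.68 Å. Against these values, on C2-H5a in the transition state the forecaster said 1.58 Å, which is 0.03 Å too short, and the guess of 1.68 Å for Fe5-H5a in the transition structure met the computed value. Between the partners, O8···H4 is 1.90 Å at the transition state, and at the saddle point N4-H4 stands at 1.03 Å. On the ketone side, at the saddle point O8-C2 comes to 1.26 Å. On the pincer, at the transition state Fe5-H5b measures 1.52 Å, and Fe5-N4 is 2.07 Å at the saddle point. Fe5-P6 is 2.22 Å at the saddle. The step ends at an ion pair, in which O8 is held by H4 on N4. At the end H5a still bridges to Fe5, though no bond is drawn. No bond lengths are given for the start and the end, as too few were checked. All three points were treated as singlets.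

OrbMol v2 aims to copy ωB97M-V/def2-TZVPD; a small network taught at that level on like steps corrected its electronic energies. Electronic energies include no zero-point energy, while a hydrogen moves in this step. Barriers are counted from the first minimum, as gas-phase electronic energy. The computed profile climbs over a 16.5 kcal/mol barrier. One conformer and arrangement of the partners was followed, and a lower one is not ruled out. The end lies 12.9 kcal/mol above the start. The same profile carries a return barrier of 3.6 kcal/mol. The guess for the barrier, 12.0 kcal/mol, ended up 4.5 kcal/mol too low. For the end minus the start the forecast was 4.0 kcal/mol, 8.9 kcal/mol too low.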